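`Br[c:1]1o[cH:6][cH:2][cH:8]1.c1cc(C[CH:7]=[O:9])co1`

Notes to self, one saddle point, several levels. Bromine sits on C1 of the furan `Br[c:1]1o[cH:6][cH:2][cH:8]1`. The ring oxygen is bonded to C1 and to C6, C6 carries a hydrogen, and C8 and C2 close the ring between C1 and C6. The partner is the aldehyde `c1cc(C[CH:7]=[O:9])co1`: C7 is double-bonded to O9 and carries a hydrogen and a methylene group, and that methylene leads on to a second furan ring.

The step as drawn: `Br[c:1]1o[cH:6][cH:2][cH:8]1.c1cc(C[CH:7]=[O:9])co1>>Br[C@:1]12O[C@H:6]([CH:2]=[CH:8]1)[C@@H:7](Cc1ccoc1)[O:9]2`. As drawn, from left to right, this step is a hetero-Diels-Alder reaction of a diene with a heterodienophile.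

Reading the bonds off the drawing: C6-C7 forms, C1-O9 forms, C7-O9 drops to a single bond, C6-C2 drops to a single bond, C8-C1 drops to a single bond, and C2-C8 rises to a double bond. The bromine stays on C1, which ends up bonded to two oxygens, the ring oxygen and O9. At the saddle point the reacting atoms form a ring of six atoms, and the shape is exo.

The saddle point and the minima on both sides were optimised at B3LYP-D3(BJ)/def2-SVP in the gas phase, and every other level here is a single point on those structures. Here the level is B3LYP-D3(BJ)/def2-SVP in the gas phase, energies are told in electronic energy and a barrier is measured from the separated molecules, save where something else is named.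

Open questions: how far does the barrier differ from level to level, how high is it at each, and what does the reaction energy come to at each?

Shifts, then. Begin with the level that keeps the basis set of the geometry's own level: going from B3LYP-D3(BJ)/def2-SVP to B3LYP/def2-SVP//B3LYP-D3(BJ)/def2-SVP, in electronic energy in the gas phase, raises the barrier, counted from the separated molecules, by 9.1 kcal/mol. Now a change of basis set: going from B3LYP-D3(BJ)/def2-SVP to B3LYP/6-31G(d)//B3LYP-D3(BJ)/def2-SVP, in electronic energy in the gas phase, raises the barrier, counted from the separated molecules, by 7.5 kcal/mol (this shift includes the effect of dropping the dispersion correction).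

Three levels remain, which share one basis set, each with a functional of its own. Taking the first of these, going from B3LYP-D3(BJ)/def2-SVP to M06-2X/def2-TZVP//B3LYP-D3(BJ)/def2-SVP, in electronic energy in the gas phase, raises the barrier, counted from the separated molecules, by 4.0 kcal/mol. Next in line, going from B3LYP-D3(BJ)/def2-SVP to ωB97X-D/def2-TZVP//B3LYP-D3(BJ)/def2-SVP, in electronic energy in the gas phase, raises the barrier, counted from the separated molecules, by 5.0 kcal/mol. And lastly, going from B3LYP-D3(BJ)/def2-SVP to ωB97M-V/def2-TZVP//B3LYP-D3(BJ)/def2-SVP, in electronic energy in the gas phase, raises the barrier, counted from the separated molecules, by 1.9 kcal/mol.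

Now the barriers themselves, in that order. The reference point is a 22.9 kcal/mol barrier at B3LYP-D3(BJ)/def2-SVP in the gas phase, in electronic energy, above the separated molecules. Next comes a 32.0 kcal/mol barrier at B3LYP/def2-SVP//B3LYP-D3(BJ)/def2-SVP in the gas phase, in electronic energy, above the separated molecules, and then a 30.4 kcal/mol barrier at B3LYP/6-31G(d)//B3LYP-D3(BJ)/def2-SVP in the gas phase, in electronic energy, above the separated molecules. The remaining three levels give a 26.9 kcal/mol barrier at M06-2X/def2-TZVP//B3LYP-D3(BJ)/def2-SVP in the gas phase, in electronic energy, above the separated molecules, then a 27.9 kcal/mol barrier at ωB97X-D/def2-TZVP//B3LYP-D3(BJ)/def2-SVP in the gas phase, in electronic energy, above the separated molecules, and then a 24.8 kcal/mol barrier at ωB97M-V/def2-TZVP//B3LYP-D3(BJ)/def2-SVP in the gas phase, in electronic energy, above the separated molecules.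

On to the product side, again in that order of levels. The reference here is a reaction energy of 3.6 kcal/mol at B3LYP-D3(BJ)/def2-SVP in the gas phase, in electronic energy, between the separate, relaxed molecules of the two sides. Next comes a reaction energy of 10.7 kcal/mol at B3LYP/def2-SVP//B3LYP-D3(BJ)/def2-SVP in the gas phase, in electronic energy, between the separate, relaxed molecules of the two sides, and then a reaction energy of 7.4 kcal/mol at B3LYP/6-31G(d)//B3LYP-D3(BJ)/def2-SVP in the gas phase, in electronic energy, between the separate, relaxed molecules of the two sides. The calculation continues with a reaction energy of 0.6 kcal/mol at M06-2X/def2-TZVP//B3LYP-D3(BJ)/def2-SVP in the gas phase, in electronic energy, between the separate, relaxed molecules of the two sides, then a reaction energy of 2.2 kcal/mol at ωB97X-D/def2-TZVP//B3LYP-D3(BJ)/def2-SVP in the gas phase, in electronic energy, between the separate, relaxed molecules of the two sides, and closes with a reaction energy of -2.0 kcal/mol at ωB97M-V/def2-TZVP//B3LYP-D3(BJ)/def2-SVP in the gas phase, in electronic energy, between the separate, relaxed molecules of the two sides.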